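What can we say about this barrier before anything is computed for this molecule? Let us put the structures on the board and read them slowly.

We have two partners. One is `[CH-:5]=[NH2+:3]`, a two-atom skeleton in which C5 is drawn with a negative formal charge and N3 with a positive one, joined by a double bond. The other is `COC(C)[CH2:9]C`, an open chain with a methoxy group, in which C9 is a methylene carbon next to the carbon that bears the oxygen, and H9 is one of the hydrogens on C9. The product is `COC(C)[CH:9](C)[CH2:5][NH2:3]`. Reading from left to right, C9-H9 breaks, C5-H9 forms and C9-C5 forms, so C5 ends up between C9 and H9. In the drawings, C5-N3 drops to a single bond. C5, H9 and C9 make a three-membered ring at the transition state, and C5-N3 lies outside that ring.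

That much comes from the drawings alone. Now, which relatives of this reaction can we lean on, and what do the members share?

What makes these reactions one class: C5-H9 and C9-C5 form, C9-H9 breaks, and C5-N3 changes its bond order; two reactant molecules; the RGD1 data set, computed anew at B3LYP-D3(BJ)/def2-SVP. Nothing else is shared by rule. The numbers of the class are counted over 36 of the reactions of this class from the RGD1 data set that we have computed anew, each with a path of our own that joins its two ends.

Before we quote an energy we fix the convention: barriers are counted from the complex of the two partners; unless something else is named they are given in electronic energy, in the gas phase, at ωB97M-V/def2-TZVP//B3LYP-D3(BJ)/def2-SVP.

How close does such a card come among its own members? Testing the card on itself gives a mean absolute error of 5.3 kcal/mol for the card's own estimate of the barrier in electronic energy (the median of the other members), each member left out in turn. Counted another way, for 33% of the members the left-out estimate lies within two kcal/mol of the calculated barrier. We keep those two figures on the side of the board as the width of the tool.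

Where does the class itself sit? Its centre is a median barrier of the class of 29.7 kcal/mol in electronic energy above the complex of the two partners, and this median is our anchor. Toward the bottom of the spread we find a 10th-percentile barrier of the class of 23.3 kcal/mol. For the other end of the path, the card has a median reaction energy of the class of -51.1 kcal/mol in electronic energy.

Now to our own case: the class card's estimate of 29.7 kcal/mol for the barrier in electronic energy above the complex of the two partners at ωB97M-V/def2-TZVP//B3LYP-D3(BJ)/def2-SVP in the gas phase, made without this reaction, came out 0.1 kcal/mol too low.

The number it is held against is the result for this reaction itself, a 29.8 kcal/mol barrier in electronic energy above the complex of the two partners at ωB97M-V/def2-TZVP//B3LYP-D3(BJ)/def2-SVP in the gas phase. Along the same path we obtain a reaction energy of -49.7 kcal/mol in electronic energy between the minima at the two ends of the path at ωB97M-V/def2-TZVP//B3LYP-D3(BJ)/def2-SVP in the gas phase.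

Can the same card tell us the geometry of the saddle point? For the carbon-carbon contact, the card has a median C9-C5 length of 2.30 Å at the transition states of the class and a 10th-percentile C9-C5 length of 2.20 Å. The optimised saddle point of our reaction shows 1.19 Å for C5-H9 and 2.42 Å for C9-C5 and 1.53 Å for C9-H9 at the transition state. Bond by bond, then. For the hydrogen arriving at C5, the class card's estimate of 1.22 Å for C5-H9 at the transition state, made without this reaction, came out 0.03 Å too long. For the hydrogen leaving C9, the class card's estimate of 1.45 Å for C9-H9 at the transition state, made without this reaction, came out 0.08 Å too short. For the carbon-carbon bond, the class card's estimate of 2.29 Å for C9-C5 at the transition state, made without this reaction, came out 0.13 Å too short.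

How far have the three bonds of the ring come at that point? A word on the yardstick: bond orders are Wiberg bond orders in the IAO basis, at B3LYP-D3(BJ)/def2-SVP. On the position along the path, the transition state is late. Comparing the two new bonds, at the transition state, C9-C5 is less advanced than C5-H9. Comparing the carbon-carbon bond with the one being given up, at the transition state, C9-C5 is less advanced than C9-H9.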